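Student: What does this ring turn into when it gives up its two nitrogen atoms, and which bonds change on the way?

Tutor: Start from the drawing, and keep an eye on the groups at the reacting atoms: `FC(F)(F)[C:5]1=[CH:9][C@@H:3](c2ccccc2)[N:6]=[N:1][CH2:2]1>>FC(F)(F)[C:5](/[CH:9]=[CH:3]\c1ccccc1)=[CH2:2].[N:6]#[N:1]`. As drawn, from left to right, this step is a retro-Diels-Alder loss of dinitrogen from a 3,6-dihydropyridazine to a diene. C3 is a stereocentre; it carries a phenyl group and one hydrogen and is bonded to N6. C2 is a methylene group bonded to N1. C5, next to C2, bears the trifluoromethyl group, and C9, between C5 and C3, bears one hydrogen. These atoms make up a six-membered ring with N1 and N6, and that ring holds two double bonds, C9-C5 and N1-N6. The two bonds that break are C3-N6 and C2-N1, the two links of the nitrogen pair to carbon. N1 and N6 leave as dinitrogen, `[N:6]#[N:1]`, in which N1-N6 is a triple bond. C3-C9 rises to a double bond. C5-C2 rises to a double bond. C9-C5 drops to a single bond. The other product, `[CH2:2]=[C:5](/[CH:9]=[CH:3]\c1ccccc1)C(F)(F)F`, is an open-chain diene of four carbons, C2, C5, C9 and C3. C3 is no stereocentre there, and across C3-C9 its phenyl group and C5 are drawn cis. Barriers are heights above the reactant at its lowest located minimum; barriers are told in electronic energy, at B3LYP-D3(BJ)/def2-SVP; nothing was optimised in a solvent model: the gas-phase geometries are kept, and the energy in such a model is computed on them as they are. The barrier of this step is 8.9 kcal/mol in the gas phase, 10.0 kcal/mol in a conductor-like polarizable continuum model of toluene; the shift with the change of medium is +1.1 kcal/mol. Taking the 345 counted steps of the class together, the same change of medium shifts the barrier by +1.0 kcal/mol in the median, and by +0.5 kcal/mol to +1.2 kcal/mol in eight of ten; this step is one of the counted; it lies within that span. For a further step that belongs to this class, the barrier in the conductor-like model of toluene is estimated as the one in the gas phase plus 1.0 kcal/mol; that estimate has a margin of 0.5 kcal/mol, the span's greatest distance from the median; no error of a continuum model is in that margin, only the spread of the shift. With this step's own numbers the rule reads 8.9 kcal/mol plus 1.0 kcal/mol, or 9.9 kcal/mol, beside 10.0 kcal/mol computed in the conductor-like model of toluene, a distance of 0.1 kcal/mol, inside the margin; the barrier in the gas phase, left as it is, lies 1.1 kcal/mol from the value computed in the conductor-like model of toluene.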